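How close can somebody come to the barrier and the transition state of this rearrangement by looking at the structures alone?

Begin with what the forecaster had. It could see the structures, the bonds that change, the level, the medium and what was asked, and it could see no number of the calculation. This is the step that lay in front of it: `C/[CH:1]=[CH:6]/[CH2:5][O:3]/[CH:4]=[CH:8]/c1ccc(O)cc1>>C[C@@H:1]([CH:6]=[CH2:5])[C@H:8](c1ccc(O)cc1)[CH:4]=[O:3]`.

The step drawn here, read from left to right, is a Claisen-type [3,3]-sigmatropic rearrangement of an allyl vinyl or allyl aryl ether, sulfide or amine.

Read the drawing along the chain. C1 carries the methyl group and is double-bonded to C6. C6 is joined to the methylene carbon C5, and C5 is joined to the ether oxygen O3. O3 is joined to C4, C4 is double-bonded to C8, and C8 carries the para-hydroxyphenyl group. Six atoms run from C1 to C8. On the product side C8-C1 forms and O3-C5 breaks. C4-O3 rises to a double bond, which gives the aldehyde group, and C5-C6 rises to a double bond. C8-C4 drops to a single bond, and C6-C1 drops to a single bond. The forecaster was asked about the boat path. On that path the six reacting atoms lie roughly as in the boat form of cyclohexane at the saddle point.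

The forecaster reasoned that the boat would be an intrinsically demanding geometry. It thought the two fragments would eclipse there and that contacts between their substituents would cost extra energy. It expected C8 to turn tetrahedral on forming the new bond, and it reasoned that this would sacrifice the conjugation of the aryl group with the vinyl ether double bond. The forecaster concluded that these two costs would decide its figure for the barrier. The forecaster pictured a central transition state near the middle of the coordinate. It reasoned that the aryl group on C8 would stabilize radical character with O3-C5 already loosened and C8-C1 still long. It expected the breaking O3-C5 to be the shorter of the two partial bonds and the forming C8-C1 to be the longer.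

Now to the calculation, and the height of the climb comes first. One convention governs the energies: unless something else is named, barriers are counted from the reactant at its lowest located minimum and given in free energy (harmonic, 1 atm), in the gas phase, at ωB97X-D/def2-TZVP//B3LYP-D3(BJ)/def2-SVP. Level after level on the same structures (the saddle point and the minima on both sides, from B3LYP-D3(BJ)/def2-SVP), the barrier in free energy (harmonic, 1 atm) above the reactant at its lowest located minimum in the gas phase reads 27.6 kcal/mol at B3LYP-D3(BJ)/def2-SVP, 34.9 kcal/mol at M06-2X/6-311+G(d,p), 37.2 kcal/mol at M06-2X/6-31G(d), 31.9 kcal/mol at PBE0-D3(BJ)/def2-SVP and 34.2 kcal/mol at ωB97X-D/def2-TZVP. The blind forecast of 34.0 kcal/mol for the barrier in free energy (harmonic, 1 atm) above the reactant at its lowest located minimum at ωB97X-D/def2-TZVP//B3LYP-D3(BJ)/def2-SVP in the gas phase was 0.2 kcal/mol too low, which counts as a hit.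

Over the whole step the calculation has a reaction energy of -12.3 kcal/mol at ωB97X-D/def2-TZVP//B3LYP-D3(BJ)/def2-SVP in the gas phase, in free energy (harmonic, 1 atm), between the reactant and the product, each at its lowest located minimum.

What does a solvent continuum do to the climb? The barrier, counted from the reactant at its lowest located minimum, falls by 1.5 kcal/mol on the way from the gas phase into a conductor-like polarizable continuum model of acetonitrile, at B3LYP-D3(BJ)/def2-SVP, in electronic energy. The barrier, counted from the reactant at its lowest located minimum, moves by 0.4 kcal/mol on the way from the gas phase into the SMD (solvation model based on density) continuum model of acetonitrile, at B3LYP-D3(BJ)/def2-SVP, in electronic energy: the two values count as about the same.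

Next comes the geometry, with the breaking bond to begin. It has an O3-C5 distance of 1.42 Å at the reactant end of the path, and the saddle point shows an O3-C5 distance of 2.10 Å at the transition state. The forecast of 2.02 Å for O3-C5 was 0.08 Å too short, which counts as a hit.

The new bond has a C8-C1 distance of 1.56 Å at the product end of the path, and the optimised saddle point has a C8-C1 distance of 2.54 Å at the transition state. The forecast of 2.32 Å for C8-C1 was 0.22 Å too short.

How far has each bond come there? The bond orders are of Wiberg's kind, in the IAO basis and the charges are IAO charges, at B3LYP-D3(BJ)/def2-SVP. The two bonds drawn as forming and breaking show C8-C1 with a bond order of 0.23 at the transition state and O3-C5 with a bond order of 0.30. Around the ring stand C4-O3 with a bond order of 1.49 and C5-C6 with a bond order of 1.46. Beside them are C8-C4 with a bond order of 1.41 and C6-C1 with a bond order of 1.49.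

For the oxygen, the calculation sets O3 with a charge of -0.32 e at the reactant end of the path beside O3 with a charge of -0.43 e at the transition state. For the methyl-bearing carbon it sets C1 with a charge of -0.12 e at the reactant end of the path beside C1 with a charge of -0.05 e at the transition state.

Then there is the course of the path. Along the path the bonds change in one stage, and along the path O3-C5 changes before C8-C1. O3-C5 has made 68% of its change in bond order at the transition state, and C8-C1 has made 24% of its change in bond order. On average the two forming and breaking bonds stand at 46% of their change in bond order. The blind forecast that the transition state would be central holds: the saddle point is central.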